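How high is the barrier for this step? Before you answer, look at the drawing.

`[Pd+:2](<-[P:5](C(C)C)(C(C)C)C(C)C)(<-[OH:1][B-:6]1([c:3]2ccc(F)cc2)OCCO1)[c:4]1n(C)c(nc1)CN1c2c(F)cccc2C[C@H](C1)CO>>[Pd:2](<-[OH:1][B:6]1OCCO1)([c:4]1n(C)c(CN2C[C@@H](Cc3cccc(c23)F)CO)nc1)([c:3]1ccc(F)cc1)<-[P:5](C(C)C)(C(C)C)C(C)C`

The step is the transmetalation of an aryl boronate to palladium. On palladium you find the imidazole ring, held through C4, and the hydroxyl oxygen O1, which also carries B6. P5 belongs to triisopropylphosphine. On boron you find the fluorophenyl ring through C3, the oxygen O1, and both oxygens of a glycol ring. C3 already touches Pd2 at the start, though the drawing shows no bond between the two. The bond Pd2-C3 is completed, and C3-B6 is lost. Both geometries and energies were taken from OrbMol v2, which is a neural network potential.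

The forecaster saw a cationic palladium centre beside a negatively charged boron, and judged the aryl group on boron electron-rich and already leaning on the metal. That contact, the forecaster reasoned, left no ligand to shed and no large turn to make, so the main motion would be C3 sliding from boron to palladium while the small ring through Pd2, O1, B6 and C3 tightened and then opened. The barrier was expected to be modest, with charge flowing willingly from the boronate to the cation, though the aryl ring still had to tilt and give up some aromatic stabilisation at C3, the isopropyl groups crowded the site, and the para fluorine slightly weakened the aryl group. The step was judged clearly downhill, as charge separation collapsed to a neutral palladium centre, a strong bond from metal to aryl formed and boron gained oxygen donation, while placing the aryl group opposite the phosphine and weakening the oxygen donation to palladium was thought to give part of that back. At the saddle point the forecaster pictured the forming bond as almost complete and the breaking bond as stretched moderately beyond a normal single bond.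

Now turn to the calculation. The potential mimics ωB97M-V with def2-TZVPD. What does the top of the barrier look like? Around Pd2, C3 faces P5 and O1 faces C4 at the top of the barrier. At the top of the barrier the angle P5-Pd2-C3 is 177°, in the final form 179°. At the top of the barrier Pd2-C3 is 2.13 Å; it is 2.36 Å in the starting form and 2.04 Å in the final form. The forecast of 2.20 Å for the forming bond at the transition state proved 0.07 Å too long. C3-B6 is 1.64 Å in the starting form and 2.02 Å at the top of the barrier. The guess of 1.85 Å for the breaking bond at the transition state came out 0.17 Å too short. In the starting form the angle Pd2-C3-B6 is 85°, at the top of the barrier 76°. In the starting form Pd2-C4 is 1.97 Å, at the top of the barrier 1.97 Å, in the final form 1.96 Å. B6-O1 passes from 1.53 Å through 1.46 Å at the top of the barrier to 1.39 Å.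

And the height? Counting starts at the starting minimum, with gas-phase electronic energy, save where noted. The step costs a 12.4 kcal/mol barrier in electronic energy. The path started from a single starting conformer. The guess for the barrier in electronic energy, 12.0 kcal/mol, came out 0.4 kcal/mol too low. The calculation also gives a barrier of 11.5 kcal/mol in free energy at 298 K, low modes after Grimme. Where does the step end? Counted from the start, the final form is 1.6 kcal/mol lower in electronic energy. The free energy of the step at 298 K comes to -2.6 kcal/mol. For the end minus the start in electronic energy the guess was -14.0 kcal/mol, 12.4 kcal/mol too low. That leaves 14.0 kcal/mol in electronic energy for the reverse step. No further arrangement of the groups round palladium was computed.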